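`COC(=O)[C:5]1=[C:1](C)[N:4](C)[C:3](=[O:8])[C:2]1=[O:6]>>COC(=O)[C:5](/[C:1](C)=[N:4]/C)=[C:2]=[O:6].[C-:3]#[O+:8]`

`CC(=O)[C:5]1=[C:1](C)[N:4](C)[C:3](=[O:8])[C:2]1=[O:6]>>CC(=O)[C:5](/[C:1](C)=[N:4]/C)=[C:2]=[O:6].[C-:3]#[O+:8]`

Read from left to right, both reactions drawn here are of one class: each is a loss of carbon monoxide from a pyrrole-2,3-dione to an imidoylketene.

The same five-membered ring opens in the methoxycarbonyl member and in the acetyl member. Each starting molecule holds one ring nitrogen and two ring carbonyl groups on neighbouring carbons. Around the ring run C1, N4, C3, C2 and C5, with a double bond between C5 and C1. N4 carries a methyl group, and so does C1. C3 is doubly bonded to O8, and C2 is doubly bonded to O6. In both reactions N4-C3 breaks and C3-C2 breaks, and no new bond forms between separate atoms. C3 and O8 end up as carbon monoxide, the small product of each reaction. In the open chain, N4-C1 rises to a double bond, C5-C1 drops to a single bond, and C2-C5 rises to a double bond; in the carbon monoxide, C3-O8 rises to a triple bond. The other product is an imidoylketene, with the ketene unit running from C5 through C2 to O6.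

One group differs: the methoxycarbonyl member has a methoxycarbonyl group on C5, and the acetyl member has an acetyl group there. C5 stands next to C2, an end of the breaking C3-C2 bond. No drawn bond forms or breaks at C5 itself, and the group stays on C5 in the imidoylketene.

Two barriers that lie 1.0 kcal/mol or less apart count as too close to call; both members' barriers are counted from the reactant at its lowest located minimum; every barrier below is an electronic energy at B3LYP-D3(BJ)/def2-SVP; no structure is optimised anew in the solvent model: the geometries are the gas-phase ones.

In the gas phase the calculation gives 48.2 kcal/mol for the methoxycarbonyl member and 50.4 kcal/mol for the acetyl member; the methoxycarbonyl member's is the lower by 2.2 kcal/mol.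

The barriers in a conductor-like polarizable continuum model of toluene are 52.0 kcal/mol for the methoxycarbonyl member and 53.5 kcal/mol for the acetyl member, a gap of 1.5 kcal/mol with the methoxycarbonyl member as the lower.

The barriers move by +3.8 kcal/mol for the methoxycarbonyl member and by +3.1 kcal/mol for the acetyl member between the gas phase and the conductor-like model of toluene; the gap, the acetyl member's barrier less the methoxycarbonyl member's, goes from +2.2 kcal/mol to +1.5 kcal/mol: a move of 0.7 kcal/mol.

With 202 pairs of 139 reactions of this class counted, a single barrier moves by a median of 2.7 kcal/mol, the gap of a pair by a median of 0.4 kcal/mol, signs left aside; eight of ten gaps stay within 0.9 kcal/mol; 139 of the pairs have a gap that is called in the gas phase: in the conductor-like model of toluene the order is kept in 134 of these, turned round in none and too close to call in 5; this pair is one of those counted.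

Turning to a further pair of the class, carry the gap over from the gas phase to the conductor-like model of toluene unchanged and allow 0.9 kcal/mol, which covers eight cases of ten; against a gap's 0.4 kcal/mol, a barrier's own median move is 2.7 kcal/mol: twice as much or more; how true the continuum model is lies outside these numbers.

Here the gap moves by 0.7 kcal/mol, which is within the allowance of 0.9 kcal/mol; the order of the two holds, with the methoxycarbonyl member the lower in the gas phase as in the conductor-like model of toluene.

How often such an estimate holds was counted on some computed cases of the class; for further cases it may hold less often.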